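`C[c:11]1[n:6][n:8][cH:9][n:7][n:3]1.[CH2:1]=[CH2:5]>>C[C@@:11]12[N:6]=[N:8][C@@H:9]([N:7]=[N:3]1)[CH2:5][CH2:1]2`

`C[c:11]1[n:6][n:8][cH:9][n:7][n:3]1.COC(=O)O[CH:1]=[CH2:5]>>COC(=O)O[C@@H:1]1[C@@:11]2(C)[N:6]=[N:8][C@H:9]([N:7]=[N:3]2)[CH2:5]1`

Read from left to right, both reactions drawn here are of one class: each is a Diels-Alder reaction of an azine with an alkene or allene.

The single change: C1 carries a hydrogen in the hydrogen member and a methoxycarbonyloxy group, bound through its oxygen, in the methoxycarbonyloxy member. C1 is a reacting atom, so the group sits directly on an atom that gains a new bond. The alkene of the hydrogen member is ethene; that of the methoxycarbonyloxy member is ethene with this one substituent, and its C5 is a bare methylene end. The azine is the same in both: a six-membered ring of four nitrogens and two carbons, one carbon bearing a methyl group, the other a hydrogen. C11 is the methyl-bearing carbon and C9 the one with the hydrogen; N3 and N6 flank C11, N7 and N8 flank C9. In both members C11-C1 forms and C9-C5 forms. C1-C5 drops to a single bond. C11-N3, C11-N6, N7-C9 and N8-C9 drop to single bonds, while N3-N7 and N6-N8 rise to double bonds. Each product is a bicycle with bridgeheads C11 and C9, linked by three two-atom bridges: N3-N7, N6-N8 and C1-C5. The methyl group stays on C11, next to C1, so in the product of the methoxycarbonyloxy member the two groups stand on neighbouring ring atoms.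

No structure is optimised anew for either level: the geometries are those of B3LYP-D3(BJ)/def2-SVP; every barrier below is an electronic energy in the gas phase; for either member a barrier is the height above the separated molecules; no lower barrier is named where the two lie within 1.0 kcal/mol.

At M06-2X/def2-TZVP the barrier is 11.2 kcal/mol for the hydrogen member and 18.1 kcal/mol for the methoxycarbonyloxy member, a gap of 6.9 kcal/mol with the hydrogen member as the lower.

The hydrogen member comes to a barrier of 12.3 kcal/mol at ωB97M-V/def2-TZVP, the methoxycarbonyloxy member to one of 18.5 kcal/mol: the hydrogen member has the lower barrier, by 6.2 kcal/mol.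

The change from M06-2X/def2-TZVP to ωB97M-V/def2-TZVP moves the hydrogen member's barrier by +1.1 kcal/mol and the methoxycarbonyloxy member's by +0.4 kcal/mol: the gap (the methoxycarbonyloxy member's barrier less the hydrogen member's) goes from +6.9 kcal/mol to +6.2 kcal/mol and so moves by 0.7 kcal/mol.

Taking the counted pairs of the class together, 319 pairs of 277 reactions, barriers move by 0.4 kcal/mol in the median, gaps by 0.2 kcal/mol, each taken without its sign; in eight of ten pairs the gap moves by 0.5 kcal/mol at most; where the gap is called at M06-2X/def2-TZVP, in 208 pairs, the order holds at ωB97M-V/def2-TZVP in 192, turns in none and is too close to call in 16; this pair is among those counted.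

When a further pair of the class is taken up, the gap at M06-2X/def2-TZVP stands for the gap at ωB97M-V/def2-TZVP, give or take 0.5 kcal/mol in eight cases of ten; a single barrier is another matter: its median move, 0.4 kcal/mol, is at least twice the gap's, 0.2 kcal/mol; these numbers are on the change of level alone, not on how true either level is.

Here the gap moves by 0.7 kcal/mol, which is beyond the allowance of 0.5 kcal/mol; the pair's order holds: the hydrogen member has the lower barrier at M06-2X/def2-TZVP and at ωB97M-V/def2-TZVP.

How often such an estimate holds was counted on some computed cases of the class; for further cases it may hold less often.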